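Two bonds have to break and one has to form in `CCC[CH2:1][CH2:4][S@+:7](C)[CH2-:2]>>C[S:7][CH3:2].CCC[CH:1]=[CH2:4]`: H1-C1 and C4-S7 break, and H1-C2 forms.

As drawn, from left to right, this step is an alpha',beta elimination of a free sulfonium ylide over five centres, the ylide carbon taking the beta hydrogen, giving an alkene and a sulfide.

Let's read the left side together. What does S7 carry? It has the formal positive charge and three carbons: a methyl group, C2 and C4. C2 is a methylene with the formal negative charge. C4 is a methylene too, and its neighbour C1 holds H1 and a propyl chain. So H1 has to pass from C1 over to C2, and S7 has to leave C4. What do you get on the right? S7 ends up in the sulfide `C[S:7][CH3:2]`, where C2 is now a methyl group, and C1-C4 rises to a double bond in the alkene `C=CCCC`.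

The saddle point and the minima on both sides were optimised at B3LYP-D3(BJ)/def2-SVP, and every other level you will meet today is a single point on those geometries. Two questions are open for you. How high is the barrier, and how far does that number differ from level to level?

What follows is electronic energy at B3LYP-D3(BJ)/def2-SVP in the gas phase, with each barrier counted from the reactant at its lowest located minimum, wherever nothing else is named. For this step the calculation gives a barrier that comes to 11.7 kcal/mol above the reactant at its lowest located minimum, in electronic energy at B3LYP-D3(BJ)/def2-SVP in the gas phase. The next single point yields a barrier that comes to 12.3 kcal/mol above the reactant at its lowest located minimum, in electronic energy at B3LYP/6-31G(d)//B3LYP-D3(BJ)/def2-SVP in the gas phase. The one after it delivers a barrier that comes to 15.6 kcal/mol above the reactant at its lowest located minimum, in electronic energy at B3LYP-D3(BJ)/def2-TZVP//B3LYP-D3(BJ)/def2-SVP in the gas phase.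

Now for the other end of the path. Where do the sulfide and the alkene lie, taken as separate molecules? You start from a -30.8 kcal/mol reaction energy between the separate, relaxed molecules of the two sides, in electronic energy at B3LYP-D3(BJ)/def2-SVP in the gas phase. Next comes a -39.8 kcal/mol reaction energy between the separate, relaxed molecules of the two sides, in electronic energy at B3LYP/6-31G(d)//B3LYP-D3(BJ)/def2-SVP in the gas phase. Then you have a -28.3 kcal/mol reaction energy between the separate, relaxed molecules of the two sides, in electronic energy at B3LYP-D3(BJ)/def2-TZVP//B3LYP-D3(BJ)/def2-SVP in the gas phase.

Back to the barriers, and to the gap between each single point and the geometry's own level. How large is that gap? Take the levels in the same order: from B3LYP-D3(BJ)/def2-SVP to B3LYP/6-31G(d)//B3LYP-D3(BJ)/def2-SVP the barrier, counted from the reactant at its lowest located minimum, moves by 0.6 kcal/mol: the two values count as about the same; both barriers are in electronic energy in the gas phase. And the remaining one? Here, from B3LYP-D3(BJ)/def2-SVP to B3LYP-D3(BJ)/def2-TZVP//B3LYP-D3(BJ)/def2-SVP the barrier, counted from the reactant at its lowest located minimum, rises by 3.9 kcal/mol; both barriers are in electronic energy in the gas phase.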